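On the first molecule, `COC(=O)[C:4]#[N+:9][S-:8]`, a methyl ester sits directly on C4, one end of the three-atom chain C4, N9, S8. C4 is triply bonded to N9, which carries a formal plus charge. S8, at the other end of the chain, carries a formal minus charge and bears no further group. The second molecule, `C[C:7](C)=[CH:3]OC(F)(F)F`, is an alkene with different groups on its two carbons. C7 bears two methyl groups and no hydrogen. C3 bears one hydrogen and a trifluoromethoxy group, attached through its oxygen.

The two ends of the chain attach to the two alkene carbons. C4-C3 forms between the carbon with the ester and the carbon with the trifluoromethoxy group. S8-C7 forms between the sulfur and the carbon with the two methyl groups. C3-C7 drops to a single bond, and C4-N9 drops to a double bond. The product, `COC(=O)[C:4]1=[N:9][S:8][C:7](C)(C)[C@H:3]1OC(F)(F)F`, holds a new five-membered ring. Its members are C4, N9, S8, C7 and C3, S8 now bears single bonds to N9 and C7, and the formal charges on N9 and S8 are gone.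

Of this reaction's class 41 reactions are computed by us and summarised on a card (the numbers of one class's reactions, counted together); each is, as drawn, a 1,3-dipolar cycloaddition of a nitrile sulfide to an alkene; these reactions all pair a nitrile sulfide with a trisubstituted alkene; they have 13 to 18 non-hydrogen atoms in all. A barrier counts from the separated molecules; all energies are electronic, at ωB97M-V/def2-TZVP//B3LYP-D3(BJ)/def2-SVP in the gas phase. With 9.8 kcal/mol as their median, eight of ten of the card's barriers fall between 6.9 kcal/mol and 12.0 kcal/mol. For a member left out, the estimate by the others' median lies 1.8 kcal/mol from its calculated barrier on the mean; it comes within two kcal/mol for 49% of the members. The card's estimate for this reaction, made without it, comes to 9.6 kcal/mol. 10.0 kcal/mol is the barrier from this reaction's own calculation. Held against the range that eight in ten of the card's barriers fill, this barrier lies inside it. The estimate is 0.4 kcal/mol too low; this miss is smaller than the card's mean error, 1.8 kcal/mol. At the saddle point, C4-C3 measures 2.19 Å to 2.26 Å in eight of ten of the card's reactions, 2.21 Å by the card's estimate and 2.17 Å in the calculation; S8-C7 measures 2.79 Å to 3.00 Å in eight of ten of the card's reactions, 2.87 Å by the card's estimate and 2.89 Å in the calculation.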